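In `[H]/N=[C:8]1/C[C:7]1(C)[NH:1]C.[NH:9]=[CH2:6]>>[H]/N=[C:8](/C/[C:7](C)=[N:1]/C)[CH2:6][NH2:9]`, the bonds that have to be made are C6-C8 and N9-H1, and the bonds that have to be broken are C8-C7 and N1-H1. Steps of two public data sets, computed anew, with the same pattern of forming, breaking and order-changing bonds between the same elements make up its class. One reactant, `[H]/N=[C:8]1/C[C:7]1(C)[NH:1]C`, contains a three-membered carbon ring made up of C7, C8 and an unlabelled methylene carbon. C8 is an imine carbon: outside the ring it carries a double bond to a nitrogen that bears one hydrogen. C7 is the neighbouring ring carbon, and it carries a methyl group and the amine nitrogen N1. N1 bears a methyl group and the hydrogen H1. The other reactant, `[CH2:6]=[NH:9]`, is methanimine: C6 bears two hydrogens and is double-bonded to N9, which bears one hydrogen. In this step C6 bonds to C8, and H1 passes from N1 to N9. C8-C7 breaks, so the three-membered ring opens. C7-N1 rises to a double bond, and C6-N9 drops to a single bond. At the saddle point the reacting atoms C6, C8, C7, N1, H1 and N9 form a ring of six atoms. The product, `[H]/N=[C:8](\[CH2:6][NH2:9])C/[C:7](C)=[N:1]/C`, is an open chain. C8 now bears C6, which belongs to an aminomethyl group whose nitrogen N9 carries the former H1 as its second hydrogen. C7 is now an imine carbon that bears its methyl group and is double-bonded to N1, and N1 bears a methyl group and no hydrogen. The former ring methylene carbon now stands in the chain as the link between C7 and C8. Counted from the separated molecules: electronic energies, gas phase, geometries from B3LYP-D3(BJ)/def2-SVP throughout. This step's barrier is 26.5 kcal/mol at B3LYP/def2-SVP and 20.4 kcal/mol at B3LYP-D3(BJ)/def2-SVP: it moves by -6.1 kcal/mol. Its class, 88 steps computed alike, has a median of -7.2 kcal/mol for that change, with eight of ten from -8.4 kcal/mol to -5.7 kcal/mol: this step lies inside that span. In eight of ten or more of these steps the class's median, added to the barrier at B3LYP/def2-SVP, gave the barrier at B3LYP-D3(BJ)/def2-SVP to within 1.5 kcal/mol: on a next step of the class computed alike allow for that much. For this step the sum is 19.3 kcal/mol and the barrier at B3LYP-D3(BJ)/def2-SVP 20.4 kcal/mol: 1.1 kcal/mol apart, within the allowance; without the median added the miss is 6.1 kcal/mol; this step is one of the 88 steps counted.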